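Student: When these two molecules react, `C/[N:1]=[N+:3](\C)[N-:6]C(=O)C(F)(F)F.CC(=O)[C:4]#[CH:8]>>CC(=O)[C:4]1=[CH:8][N:6](C(=O)C(F)(F)F)[N:3](C)[N:1]1C`, which bonds have to be made and which broken, and how high is the barrier?

Tutor: Two bonds have to be made, N1-C4 and N6-C8, and the drawing breaks none. As drawn, from left to right, this step is a 1,3-dipolar cycloaddition of an azimine to an alkyne. Start with the azimine, the molecule that carries three nitrogens in a chain. N1 stands at one end of that chain and bears a methyl group; a double bond joins it to N3, the middle nitrogen, which bears a second methyl group and the formal positive charge. N6 stands at the other end, joined to N3 by a single bond; it bears the formal negative charge and a trifluoroacetyl group. The alkyne is also a ketone: C4 bears an acetyl group, and C8, the terminal carbon of the triple bond, bears a hydrogen. The new bonds pair the atoms in one particular way: the methyl-bearing N1 goes to the acetyl-bearing C4, and N6, with its trifluoroacetyl group, goes to C8, the carbon with the hydrogen. In the drawn product, N1-N3 drops to a single bond and C4-C8 drops to a double bond. The formal charges are gone, and the product holds a ring of five atoms, three nitrogens in a row closed by two carbons.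

A barrier is counted from the separated molecules; the level is B3LYP-D3(BJ)/def2-SVP throughout, and the kind of energy is electronic; a solvent model enters by single points alone, on the geometries optimised in the gas phase. For this step the calculation gives a barrier of 6.1 kcal/mol in a conductor-like polarizable continuum model of acetonitrile and of 5.0 kcal/mol in the SMD (solvation model based on density) continuum model of acetonitrile; that makes a shift of -1.1 kcal/mol. Looking at all 418 counted steps of this class, the median shift of the barrier is -1.0 kcal/mol; eight of ten lie between -1.5 kcal/mol and -0.5 kcal/mol; this step, itself counted, lies within that span. When a further step of the class is taken up, its barrier in the conductor-like model of acetonitrile less 1.0 kcal/mol stands for the one in the SMD model of acetonitrile; the margin that goes with the estimate is 0.5 kcal/mol, the span's greatest distance from the median; such a margin leaves each model's own error aside. Taking this step as the case, 6.1 kcal/mol less 1.0 kcal/mol is 5.1 kcal/mol; in the SMD model of acetonitrile the calculation finds 5.0 kcal/mol, so that 0.1 kcal/mol lies between the two, inside the margin; the barrier in the conductor-like model of acetonitrile, left as it is, lies 1.1 kcal/mol from the value computed in the SMD model of acetonitrile. For steps of this kind the more reliable ωB97M-V/def2-TZVP puts the gas-phase barrier about 6 kcal/mol higher than B3LYP-D3(BJ)/def2-SVP does.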